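What does it cost to carry a chlorine atom from boron across to an alkyne carbon, and which of the bonds involved has come furthest at the transition state? The reaction as drawn is `C1CC1[C:7]#[CH:2].C[B:8](Cl)[Cl:4]>>C[B:8](Cl)/[C:7](C1CC1)=[CH:2]\[Cl:4]`. The step drawn here, read from left to right, is a haloboration of an alkyne, boron and the halogen adding to one side over four centres. Partner A is `[CH:2]#[C:7]C1CC1`, which bears C2 and C7, and partner B is `C[B:8](Cl)[Cl:4]`, which bears Cl4 and B8. Partner A carries a ring of three carbon atoms. That ring is attached to C7, and C2, at the other end of the triple bond, carries one hydrogen. On partner B, boron carries a methyl group and two chlorine atoms, and of these only Cl4 moves. Reading across the arrow, two bonds form, C7-B8 and C2-Cl4, and one breaks, B8-Cl4. The carbon-carbon triple bond of partner A is drawn as a double bond in the product.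

Several questions open up from this drawing. How long are the three bonds at the transition state, and how far has each come? Does the chlorine leave boron in step with its arrival on carbon? Which partner gives up electrons, and what does bending each one into shape cost?

The charges are IAO charges and the bond orders are of Wiberg's kind, in the IAO basis, at B3LYP-D3(BJ)/def2-SVP. The optimised saddle point has 1.71 Å for C7-B8 and 2.38 Å for C2-Cl4 and 1.98 Å for B8-Cl4 at the transition state. For reference, the path starts from B8-Cl4 at 1.77 Å at the reactant end of the path and arrives at C7-B8 at 1.57 Å at the product end of the path and C2-Cl4 at 1.74 Å. In terms of bond order, C7-B8 stands at 61% of its change in bond order at the transition state, while C2-Cl4 stands at 28% of its change in bond order. For the bond that breaks, B8-Cl4 stands at 38% of its change in bond order. This settles the opening question on the bonds: at the transition state, C7-B8 is further along than C2-Cl4, and at the transition state, C7-B8 is further along than B8-Cl4. What of the two bonds at the migrating chlorine? Along the path C2-Cl4 and B8-Cl4 change together. Where does this point lie between the two ends of the path? The saddle point is central, and the path has a single stage.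

Electrons come next. Partner A has given up 0.27 e of charge at the transition state, and partner B has taken up 0.27 e of charge at the transition state. The terminal carbon shows C2 with a charge of -0.24 e at the reactant end of the path and C2 with a charge of -0.02 e at the transition state. The migrating chlorine shows Cl4 with a charge of -0.07 e at the reactant end of the path and Cl4 with a charge of -0.17 e at the transition state.

Now the cost of the passage. Here the level is B3LYP-D3(BJ)/def2-TZVP//B3LYP-D3(BJ)/def2-SVP in the gas phase, energies are told in electronic energy with zero-point energy and a barrier is measured from the separated molecules, save where something else is named. The calculation places the step at a barrier that comes to 20.5 kcal/mol in electronic energy with zero-point energy above the separated molecules at B3LYP-D3(BJ)/def2-TZVP//B3LYP-D3(BJ)/def2-SVP in the gas phase. What does shaping each partner demand? The electronic distortion energy of partner A at B3LYP-D3(BJ)/def2-SVP in the gas phase, 15.4 kcal/mol, is smaller than that of partner B, 28.2 kcal/mol. The full account of the bending and of the attraction between the bent partners runs as follows in the calculation: the 15.4 kcal/mol of electronic energy to distort partner A, the 28.2 kcal/mol of electronic energy to distort partner B and the electronic interaction energy of -27.5 kcal/mol between them add up to the barrier of 16.1 kcal/mol in electronic energy above the separated molecules at B3LYP-D3(BJ)/def2-SVP in the gas phase. Where does the step end? The two sides of the arrow are separated by a reaction energy that comes to -9.8 kcal/mol in electronic energy with zero-point energy between the separate, relaxed molecules of the two sides at B3LYP-D3(BJ)/def2-TZVP//B3LYP-D3(BJ)/def2-SVP in the gas phase.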